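`O=[C:7]1[CH2:9][C:8](Br)=[CH:1][C@@H:3](c2ccccc2)[O:4]1`

I start with the ring as drawn. It has six atoms: C7, C9, C8, C1, C3 and O4. C7 is a carbonyl carbon, bonded to O4 in the ring. C9 is a methylene group between C7 and C8. C8 carries the bromine and has a double bond to C1. C3 carries the phenyl group and is bonded to O4.

I write the step out: `O=[C:7]1[CH2:9][C:8](Br)=[CH:1][C@@H:3](c2ccccc2)[O:4]1>>O=[C:7]=[O:4].Br[C:8](=[CH2:9])/[CH:1]=[CH:3]\c1ccccc1`. Two bonds break, C9-C7 and C3-O4. C9-C8 rises to a double bond. C1-C3 rises to a double bond. O4-C7 rises to a double bond. C8-C1 drops to a single bond. As drawn, from left to right, this step is a retro-hetero-Diels-Alder loss of carbon dioxide from a 3,6-dihydro-2-pyranone to a diene.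

What would one expect from these structures alone? The forecaster reasoned that both sigma bonds had to stretch far before the new pi bonds were well formed. It reasoned that the departing fragment had to bend toward linearity. The forecaster expected both demands to cost energy. The forecaster expected some help from the phenyl group on C3 and hardly any from the bromine on C8. And the balance of the whole step? The forecaster reasoned that two sigma bonds were traded for a strong carbon-oxygen pi bond and a carbon-carbon pi bond in a conjugated diene. It concluded that the electronic balance should run downhill.

Now I need an energy, and I fix the terms first: unless something else is named, an energy here is an electronic energy at ωB97M-V/def2-TZVP on geometries from B3LYP-D3(BJ)/def2-SVP in the gas phase, and a barrier is counted from the reactant at its lowest located minimum. How high is the climb? The calculation gives a barrier in electronic energy above the reactant at its lowest located minimum at ωB97M-V/def2-TZVP//B3LYP-D3(BJ)/def2-SVP in the gas phase that comes to 44.8 kcal/mol. The blind forecast of 37.0 kcal/mol for the barrier in electronic energy above the reactant at its lowest located minimum at ωB97M-V/def2-TZVP//B3LYP-D3(BJ)/def2-SVP in the gas phase lies 7.8 kcal/mol under the calculated value.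

Next I ask where the count starts. The path's own end supplies a second zero, with a barrier in electronic energy above the minimum at the reactant end of the path at ωB97M-V/def2-TZVP//B3LYP-D3(BJ)/def2-SVP in the gas phase that comes to 44.8 kcal/mol.

Now I keep the geometries and change the method. On the geometries optimised at B3LYP-D3(BJ)/def2-SVP, the saddle point's and those of the minima on both sides, the barrier in electronic energy above the reactant at its lowest located minimum in the gas phase comes to 36.7 kcal/mol at B3LYP-D3(BJ)/def2-SVP, 37.2 kcal/mol at B3LYP/6-31G(d), 45.2 kcal/mol at M06-2X/def2-TZVP, 42.4 kcal/mol at PBE0-D3(BJ)/def2-SVP and 44.8 kcal/mol at ωB97M-V/def2-TZVP. I take the shifts one at a time. In electronic energy in the gas phase, the change from B3LYP-D3(BJ)/def2-SVP to B3LYP/6-31G(d)//B3LYP-D3(BJ)/def2-SVP moves the barrier, counted from the reactant at its lowest located minimum, by 0.5 kcal/mol, which counts as about the same. Next, in electronic energy in the gas phase, the change from B3LYP-D3(BJ)/def2-SVP to M06-2X/def2-TZVP//B3LYP-D3(BJ)/def2-SVP raises the barrier, counted from the reactant at its lowest located minimum, by 8.5 kcal/mol. And then, in electronic energy in the gas phase, the change from B3LYP-D3(BJ)/def2-SVP to PBE0-D3(BJ)/def2-SVP//B3LYP-D3(BJ)/def2-SVP raises the barrier, counted from the reactant at its lowest located minimum, by 5.7 kcal/mol.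

Last, the solvent: two continuum models for each of two solvents. Going from the gas phase to a conductor-like polarizable continuum model of acetonitrile at B3LYP-D3(BJ)/def2-SVP, in electronic energy, lowers the barrier, counted from the reactant at its lowest located minimum, by 2.3 kcal/mol; going from the gas phase to the SMD (solvation model based on density) continuum model of acetonitrile at B3LYP-D3(BJ)/def2-SVP, in electronic energy, lowers the barrier, counted from the reactant at its lowest located minimum, by 1.2 kcal/mol. On to the second solvent. Going from the gas phase to a conductor-like polarizable continuum model of toluene at B3LYP-D3(BJ)/def2-SVP, in electronic energy, lowers the barrier, counted from the reactant at its lowest located minimum, by 1.1 kcal/mol; going from the gas phase to the SMD (solvation model based on density) continuum model of toluene at B3LYP-D3(BJ)/def2-SVP, in electronic energy, moves the barrier, counted from the reactant at its lowest located minimum, by 0.4 kcal/mol, which counts as about the same.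

Where does the step lead? I find a -0.1 kcal/mol reaction energy in electronic energy between the minima at the two ends of the path at ωB97M-V/def2-TZVP//B3LYP-D3(BJ)/def2-SVP in the gas phase. The calculation reports a -2.4 kcal/mol reaction energy in electronic energy between the minima at the two ends of the path at B3LYP-D3(BJ)/def2-SVP in the gas phase. It also gives a 3.1 kcal/mol reaction energy in electronic energy between the separate, relaxed molecules of the two sides at ωB97M-V/def2-TZVP//B3LYP-D3(BJ)/def2-SVP in the gas phase. The blind forecast of -7.0 kcal/mol for the reaction energy in electronic energy between the separate, relaxed molecules of the two sides at ωB97M-V/def2-TZVP//B3LYP-D3(BJ)/def2-SVP in the gas phase lies 10.1 kcal/mol under the calculated value.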